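`O=[N+]([O-])c1ccc[c:7](-[c:6]2[n:9][o:4][c:8](=O)[o:5]2)c1`

The question is which bonds are new and which are gone in the step drawn here, and what the calculation gives for this step and for a further step of its class. The drawn reaction, with a nitrophenyl group on C6 and a carbonyl oxygen on C8, is `O=[N+]([O-])c1ccc[c:7](-[c:6]2[n:9][o:4][c:8](=O)[o:5]2)c1>>O=[C:8]=[O:4].O=[N+]([O-])c1ccc[c:7]([N:9]=[C:6]=[O:5])c1`. As drawn, from left to right, this step is a loss of carbon dioxide from a dioxazolone to an isocyanate (the Lossen type).

The reactant `O=[c:8]1[o:4][n:9][c:6](-[c:7]2cccc([N+](=O)[O-])c2)[o:5]1` holds a five-membered ring. Its ring atoms run C6, N9, O4, C8 and O5, and O5 is bonded back to C6. None of these five atoms bears a hydrogen. C6 has three neighbours: N9, O5 and C7, the benzene ring carbon that links the ring to the nitrophenyl group. C8 also has three neighbours: O4, O5 and the unlabelled carbonyl oxygen. N9 has two neighbours, C6 and O4. The nitro group stands meta to C7, with a positive formal charge on its nitrogen and a negative one on one of its oxygens.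

The product side holds two separate molecules. One is carbon dioxide, `O=[C:8]=[O:4]`, in which C8 is doubly bonded to O4 and to the unlabelled oxygen. The other is the isocyanate `[O:5]=[C:6]=[N:9][c:7]1cccc([N+](=O)[O-])c1`, in which the benzene ring carbon C7 is bonded to N9, and a chain runs on from N9 through C6 to O5.

One bond is new on the product side: C7-N9 forms. Three bonds are gone: C7-C6 breaks, N9-O4 breaks, and C8-O5 breaks. C7 passes from C6 to N9. O4-C8 rises to a double bond, and C6-O5 rises to a double bond.

Both levels are run on one set of geometries, from B3LYP-D3(BJ)/def2-SVP; each reaction energy is taken between the separate, relaxed molecules of the two sides; all energies are electronic energies in the gas phase. This step's reaction energy reads -42.4 kcal/mol at B3LYP-D3(BJ)/def2-SVP and -46.3 kcal/mol at B3LYP-D3(BJ)/def2-TZVP: a shift of -3.9 kcal/mol. In this class, with 256 steps counted, shifts run from -4.5 kcal/mol to -3.5 kcal/mol in eight cases of ten, with a median of -3.9 kcal/mol; this step is among those counted and lies inside that span. On a further step of the class, take 3.9 kcal/mol off its reaction energy at B3LYP-D3(BJ)/def2-SVP to estimate the one at B3LYP-D3(BJ)/def2-TZVP, usually to within 0.6 kcal/mol, as far as that span reaches from the median; what the margin covers is the shift's spread among the counted steps, not the error of either level. On this step -42.4 kcal/mol less 3.9 kcal/mol gives -46.3 kcal/mol, which is the value computed at B3LYP-D3(BJ)/def2-TZVP to the tenth.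

How often such an estimate holds was counted on some computed cases of the class; for further cases it may hold less often.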